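`CC(=O)[C@@H]1[C@@H](Cl)[C@H:4]2[C:3](=O)[O:7][C@@H:5]1[CH:2]=[CH:8]2`

The bonds to read off are C4-C3 and C5-O7, in `CC(=O)[C@@H]1[C@@H](Cl)[C@H:4]2[C:3](=O)[O:7][C@@H:5]1[CH:2]=[CH:8]2>>O=[C:3]=[O:7].CC(=O)[C@@H]1[C@@H](Cl)[CH:4]=[CH:8][CH:2]=[CH:5]1`. As drawn, from left to right, this step is a retro-Diels-Alder loss of carbon dioxide from the bicyclic adduct of a 2-pyrone and an alkene. The reactant `CC(=O)[C@@H]1[C@@H](Cl)[C@@H:4]2[CH:8]=[CH:2][C@H:5]1[O:7][C:3]2=O` is a bicycle with bridgeheads C4 and C5, each carrying one hydrogen. Three two-atom bridges join them. One is the ester link of C3 and O7, where C3 also carries a carbonyl oxygen. One is the double bond between C2 and C8. The third is a pair of saturated carbons: the one bonded to C4 bears chlorine, and the one bonded to C5 bears an acetyl group. C4-C3 breaks and C5-O7 breaks. Atoms C3 and O7 leave as `O=[C:3]=[O:7]`, in which O7-C3 rises to a double bond. In the carbon ring, C4-C8 rises to a double bond, C2-C5 rises to a double bond, and C8-C2 drops to a single bond. What remains is the cyclohexadiene `CC(=O)[C@H]1[CH:5]=[CH:2][CH:8]=[CH:4][C@@H]1Cl`, with C4 and C5 as the ends of its diene. No structure was relaxed in a solvent model: each such model acts on the gas-phase geometries as they are; every barrier is taken from the reactant at its lowest located minimum; every barrier here is an electronic energy at B3LYP-D3(BJ)/def2-SVP. For this step the calculation gives a barrier of 29.7 kcal/mol in a conductor-like polarizable continuum model of acetonitrile and of 29.8 kcal/mol in the SMD (solvation model based on density) continuum model of acetonitrile, a shift of +0.1 kcal/mol with the change of model. In the class as counted, 400 steps, this change of model moves the barrier by +0.3 kcal/mol in the median; +0.1 kcal/mol to +0.4 kcal/mol covers eight of ten steps; this step belongs to those counted and lies at the lower edge of that span. As for a further step of this class, its barrier in the conductor-like model of acetonitrile plus 0.3 kcal/mol stands for the one in the SMD model of acetonitrile, the margin being 0.2 kcal/mol (so far does the span reach from its median); the margin speaks of the shift alone and leaves open whether either model is right; with 0.2 kcal/mol of margin on 0.3 kcal/mol, eight cases of ten share the sign of the shift, while its size runs from +0.1 kcal/mol to +0.4 kcal/mol. This step's barrier by the rule is 29.7 kcal/mol plus 0.3 kcal/mol, which is 30.0 kcal/mol; in the SMD model of acetonitrile the calculation finds 29.8 kcal/mol; the two lie 0.2 kcal/mol apart, inside the margin; with nothing added the gap would be 0.1 kcal/mol: on this step the rule does worse than leaving the barrier as it is. On the same geometries the more reliable ωB97M-V/def2-TZVP puts this step's gas-phase barrier 7.1 kcal/mol higher than B3LYP-D3(BJ)/def2-SVP does.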